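`c1ccsc1-c1nc(/C=C2/c3c(C(C[C@:1]([NH+:10]4CCCC4)([O-:4])OCC(F)(F)F)=C2)cc(cc3)F)ccc1.c1ccc[nH:8][c:3]1=[O:6]`

Where do H8 and H10 sit at the transition state of this step? Here is what is drawn: `c1ccsc1-c1nc(/C=C2/c3c(C(C[C@:1]([NH+:10]4CCCC4)([O-:4])OCC(F)(F)F)=C2)cc(cc3)F)ccc1.c1ccc[nH:8][c:3]1=[O:6]>>s1cccc1-c1nc(ccc1)/C=C1/c2c(cc(cc2)F)C(C[C@:1]([OH:4])(OCC(F)(F)F)[N:10]2CCCC2)=C1.c1[c:3]([n:8]ccc1)[OH:6]`.

The change drawn is a proton relay through 2-pyridone that turns a zwitterionic tetrahedral adduct into the neutral form.

I read the left side. In the substrate, C1 carries four groups: O4 with its negative charge, the oxygen of the trifluoroethoxy group, N10, and a methylene group on the ring system. N10 bears the positive charge and H10. In the pyridone, N8 bears H8, and C3 carries O6 through a double bond.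

Now the right side. O4 bears the former H8, O6 bears the former H10, and N10 is neutral. So O4-H8 and H10-O6 form. N10-H10 and N8-H8 break. O6-C3 turns into a single bond. Two hydrogens change partners, and each has one nitrogen and one oxygen to deal with.

I want reference values before I look at the saddle point. What do the two nitrogen bonds measure on the left? The calculation finds N10-H10 at 1.04 Å at the path's start and an N8-H8 distance of 1.05 Å at the start of the path. What do the two oxygen bonds measure on the right? I find an O4-H8 distance of 0.99 Å at the product end of the path and an H10-O6 distance of 1.01 Å at the path's end.

Now the saddle point. Which of the two forming bonds is shorter there? O4-H8 at the saddle, 1.14 Å, is shorter than H10-O6, 1.46 Å. Which of the two breaking bonds is shorter? N10-H10 at the transition state, 1.10 Å, is shorter than N8-H8, 1.37 Å.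

Distances are settled. I turn to bond orders. A definition comes next: GFN2-xTB provided the Wiberg bond orders. On the oxygen side, I read an O4-H8 bond order of 0.52 in the transition structure and an H10-O6 bond order of 0.21. On the nitrogen side, the computed structure shows an N10-H10 bond order of 0.68 and an N8-H8 bond order of 0.34. What about the two carbon-oxygen bonds at C3 and C1? Here I read an O6-C3 bond order of 1.38 and an O4-C1 bond order of 1.11.

The geometry is done. I move on to energy. One convention: gas-phase free energy (Grimme's treatment of low modes, at 298 K and 1 atm) is meant, measured from the minimum at the start of the path, unless noted; at the reactant end the molecules form one complex. Structures and energies were obtained with OrbMol v2 (a neural network potential). How high is this step? The calculation returns a barrier of 1.8 kcal/mol. And where does it come out? I read a reaction energy of -0.6 kcal/mol from start to end of the path, where the products stay together as one complex. The path started from a single initial conformer. The potential stands in for ωB97M-V with def2-TZVPD. A fit to DFT on like steps lowered the energy of the saddle point by three tenths of a kcal/mol.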